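`CC(C)(C)[C@H:4]1[CH:7]=[CH:2][CH2:9][C:5](=O)[O:3]1`

C9-C5 and C4-O3 are the two bonds to keep your eye on, and here they stand in the reaction as drawn: `CC(C)(C)[C@H:4]1[CH:7]=[CH:2][CH2:9][C:5](=O)[O:3]1>>CC(C)(C)/[CH:4]=[CH:7]/[CH:2]=[CH2:9].O=[C:5]=[O:3]`. As drawn, from left to right, this step is a retro-hetero-Diels-Alder loss of carbon dioxide from a 3,6-dihydro-2-pyranone to a diene.

What do you have on the left? A six-membered ring of five carbon atoms and one oxygen atom. Walk round it with me. C4 is joined to C7, C7 is double-bonded to C2, C2 is joined to C9, C9 is joined to C5, C5 is joined to O3, and O3 closes the ring back to C4. C5 also carries a doubly bonded oxygen outside the ring, so C5 and O3 make up an ester group inside the ring.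

What do the reacting atoms bear? C4 carries a tert-butyl group and one hydrogen, and it is the one stereocentre of the reactant. C7 and C2 carry one hydrogen each. C9 is a methylene group with two hydrogens, standing between C2 and C5. C5 and O3 carry no hydrogen. So C4-O3 has the tert-butyl group on its carbon end, and C9-C5 joins the methylene group to the carbonyl carbon.

And on the right? Two molecules. One is carbon dioxide, made of C5, O3 and the oxygen that was already doubly bonded to C5. The other is an open chain of four carbon atoms, C4, C7, C2 and C9, with the tert-butyl group still on C4 and a methylene end at C9. The double bond between C4 and C7 is drawn trans, and C4 is no longer a stereocentre.

What has to change to get from left to right? C9-C5 breaks. C4-O3 breaks. No bond forms between atoms that were apart in the reactant. Among the bonds that stay, C9-C2 rises to a double bond, C7-C4 rises to a double bond, and O3-C5 rises to a double bond. C2-C7 drops to a single bond. The tert-butyl group and the doubly bonded oxygen on C5 are carried through unchanged.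

Energies are electronic, at B3LYP-D3(BJ)/def2-SVP in the gas phase, counted from the minimum at the reactant end of the path; how far a bond has come means the share made of its change in Wiberg bond order between the path's two ends. This step's barrier is 36.7 kcal/mol and its reaction energy +1.6 kcal/mol. At the saddle point C9-C5 measures 1.77 Å (bond order 0.61) and C4-O3 measures 2.25 Å (bond order 0.24). 55%: so far, on the mean, the two breaking bonds have come at the saddle point; over 409 steps of the class, computed alike, the median is 53%, and the middle eight tenths run from 50% to 56%: this step lies at the upper edge of that span, within a point of its end. Halved at the median of their reaction energies, -0.4 kcal/mol, these steps show a median of 53% at the saddle points of the half with the lower reaction energies and of 54% in the other half: within a point of each other: in this class the two halves do not part; this step is of the half with the higher reaction energies. Over 87 classes computed alike the classes' saddle points lie at a median of 27% in the most downhill third of the classes, by their median reaction energies (-107.9 kcal/mol to -31.5 kcal/mol), of 39% in the middle third and of 51% in the third at the uphill end (-9.5 kcal/mol to +39.7 kcal/mol); this step's class, at -0.4 kcal/mol, stands in the last third; for related steps textbooks know this direction, the more downhill the earlier the saddle point, as the Hammond postulate. In 0 of every 100 steps of this step's class the bond that stands in C9-C5's place is further along at the saddle point than the one in C4-O3's, in 100 the other way round; in 0 the two are level or no call can be made; in this step C4-O3 is the further along. Eight of ten or more of the steps of this step's class keep within 3 points of its median; allow for as much on a next step of the class.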